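What could the forecaster see? It had the structures, the bonds that change, the level, the medium and what was asked. What could it not see? It had no number of the calculation. The reaction as drawn is `C(CC[N:3](Cc1ccc(cc1)OC(C)(C)C(O)=O)Cc1c(C)nc(-c2cc(C(F)(F)F)ccc2)s1)[CH2:5][Br:1]>>C1CC[N+:3]([CH2:5]1)(Cc1ccc(cc1)OC(C(O)=O)(C)C)Cc1c(C)nc(-c2cccc(C(F)(F)F)c2)s1.[Br-:1]`. The step is a ring closure in which an amine displaces bromide from its own chain. In the reactant, N3 carries a chain of four carbons that ends at C5, and C5 bears Br1. The product holds a five-membered ring with a formal positive charge on its nitrogen, and a bromide anion stands beside it. The drawn structures name the changes: N3-C5 forms and C5-Br1 breaks. They give neither the height of the barrier nor the lengths of these bonds at the transition state, so those have to be estimated.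

The forecaster reasoned that a neutral molecule becomes a separated cation and anion in this step. It reasoned that the gas phase offers nothing to stabilise that charge, which should raise the barrier. The forecaster thought that the two benzylic-type substituents on the nitrogen should raise it as well. The forecaster thought that bromide as a good leaving group and the five-membered closure should work the other way. The forecaster judged that these costs and gains should balance at one figure for the barrier. The forecaster reasoned that the departing bromide must carry much of the negative charge at the transition state, so C5-Br1 should be stretched. It reasoned that N3-C5 should be advanced, and that the constraint of the ring should keep it slightly compressed.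

What has to be known first is the height of the barrier. The origin of the energies and structures is a neural network potential, OrbMol v2. Numbers mean gas-phase electronic energy, counted from the minimum on the reactant side. The calculation arrives at a 23.6 kcal/mol barrier. The blind guess of 22.0 kcal/mol for the barrier ended up 1.6 kcal/mol too low. A single initial conformer lies behind the barrier.

How do the two sides of the step compare in energy? Here the computed figure is a 1.0 kcal/mol reaction energy from one end of the path to the other, with the products still together as an ion pair.

Bond orders come next. GFN2-xTB gave the Wiberg bond orders. How far has each bond changed at the saddle point? The optimised saddle point carries a bond order of 0.29 for N3-C5 at the transition state and a bond order of 0.56 for C5-Br1.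

That leaves the lengths, and the bond to bromine is the one to ask about now. The reactant has C5-Br1 at 1.96 Å at the reactant end of the path, and the saddle point has C5-Br1 measuring 2.48 Å in the transition state. The forecast of 2.60 Å for C5-Br1 turned out 0.12 Å too long.

What of the new bond to nitrogen? The product has N3-C5 measuring 1.52 Å at the product end of the path, and the saddle point has N3-C5 measuring 2.12 Å at the saddle point. The forecast of 2.02 Å for N3-C5 proved 0.10 Å too short. The potential stands in for ωB97M-V with def2-TZVPD. The uphill reaction energy belongs to the gas phase. A polar solvent stabilises the ammonium and bromide ions, and there such a ring closure runs downhill.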